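We put the step on the board: `[RhH2+:5]<-1<-2(<-[P:4](C(C)C)(CC[P:3]1(C(C)C)C(C)C)C(C)C)(<-[OH:7]C)<-[CH:6](=[CH2:2]2)[C@](CBr)(Cl)CCC=C(C)C>>[RhH+:5]<-1(<-[OH:7]C)(<-[P:3](CC[P:4]1(C(C)C)C(C)C)(C(C)C)C(C)C)[C@H:6]([C@](CCC=C(C)C)(CBr)Cl)[CH3:2]`. We begin at the tail, where two methyl groups sit on the far alkene carbon. Walking inward, we cross that alkene and two methylene carbons, then reach a carbon bearing chlorine and a bromomethyl group. That carbon is bonded to C6, and C6 is doubly bonded to the terminal carbon C2. This pair faces Rh5, which holds H5 and also a second, unnamed hydrogen. Arrows in the drawing mark atoms through which ligands lend electrons to the metal, and arrows from neighbouring carbons stand for one side-on hold. The source of both energies and geometries is a neural network potential, OrbMol v2. At the start Rh5 holds bis(diisopropylphosphino)ethane and methanol. As drawn, the step is an insertion of an alkene into one rhodium-hydrogen bond of a cationic dihydride. C2-H5 forms while Rh5-H5 and Rh5-C2 turn into an agostic contact. In the end form, C6 sits on Rh5 as an alkyl carbon, and C2 has become a methyl carbon.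

Now we put our questions to the drawing. What charge does the whole complex carry, and what stands beside it? The whole carries a single positive charge, and the counterion was left out. How many ligand arrangements do we have on the board? One arrangement of the ligands was computed. Must the alkene turn before it inserts? The alkene starts lined up with the bond from Rh5 to H5, so no turn is in the barrier. Do H5 and C2 part from the metal at the end? Though it is not drawn, at the end H5 and C2 are still held by Rh5, an agostic contact. Which saddle-point distance stays off the board? The saddle-point length of C2-H5 is left out, as the method fixes it less well.

We walk the three points, starting with the atoms that move. At the saddle point Rh5-H5 comes to 1.60 Å; it is 1.57 Å before the step and 1.83 Å after the step. At the transition state Rh5-C2 is 2.22 Å; it is 2.23 Å before the step and 2.31 Å after the step. C2-H5 is 1.18 Å after the step. Next we take the carbon pair. At the transition state C6-C2 reads 1.42 Å; it is 1.39 Å before the step and 1.50 Å after the step. Rh5-C6 is 2.19 Å at the saddle and 2.09 Å after the step. Then we turn to the metal's other partners. Rh5-P4 reads 2.37 Å at the transition state, against 2.42 Å before the step and 2.27 Å after the step. At the saddle point Rh5-P3 measures 2.33 Å; it is 2.29 Å before the step and 2.39 Å after the step. Rh5-O7 goes from 2.32 Å before the step to 2.34 Å in the transition structure and to 2.38 Å after the step.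

Energies come last. OrbMol v2 aims to copy ωB97M-V/def2-TZVPD, and a small network taught at that level on like steps corrected its electronic energies. The electronic energies contain no zero-point energy, while a hydrogen moves in this step. Numbers mean gas-phase electronic energy, counted from the first minimum. We read a climb of 2.2 kcal/mol to the saddle point. One initial conformer underlies the barrier. The same profile gives a barrier that comes to 5.9 kcal/mol for the way back. Counted from the start, the final form is 3.7 kcal/mol lower. In one direction, forward or back, the barrier is near the error of the method.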